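Student: How high is the barrier when the alkyne inserts into the small ring, and what does the transition state look like?

Tutor: The forecaster thought of a ring expansion on seeing the structures. Let me name the players and then retell its argument. In the naming used here, partner A is `C[N:7]1CN(O)[C:1]1=O`, which bears C1 and N7, and partner B is `[CH:2]#[CH:8]`, which bears C2 and C8. As drawn, partner A is a ring of four atoms, and the product `C[N:7]1[CH:8]=[CH:2][C:1](=O)N(O)C1` is a ring of six. Between them C1-C2 forms, N7-C8 forms and N7-C1 breaks, all in the same step. The alkyne carbons C2 and C8 end up as the ring double bond of the product.

Now the reasoning. The forecaster expected a large release of energy from opening the small ring and from the conjugated six-membered ring that results. Against this, the forecaster reasoned that the bond from the carbonyl carbon to the nitrogen would be costly to break. It reasoned further that pushing a plain alkyne into a single bond through four centres should suffer from poor orbital overlap. The forecaster thought that an alkyne without any helping group would polarise neither new bond in its favour. From these points the forecaster expected a demanding climb and fixed its guess of the barrier accordingly.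

On geometry, the forecaster pictured the carbonyl carbon as the electrophilic end of the breaking bond, and it reasoned that the alkyne carbon would reach it readily. The carbon-carbon contact should then be the shorter of the two partial bonds, and the carbon-nitrogen contact was expected to be the longer one. As for the place of the transition state on the path, the forecaster argued that the breaking bond would have to stretch considerably before the new bonds could pay for it. It reasoned also that the energy release should pull the transition state back somewhat. Weighing the two, the forecaster guessed a central transition state.

That is all that can be said from the drawings. Now to the optimised saddle point, where the reacting atoms form a ring of four atoms. It is characterised by a single imaginary frequency of 674i cm-1. For the carbon-carbon contact the calculation finds a C1-C2 distance of 1.98 Å at the transition state. On this distance, the forecast of 2.05 Å for C1-C2 is 0.07 Å longer than the calculated value and counts as a hit. The contact between nitrogen and the other alkyne carbon comes out as an N7-C8 distance of 2.06 Å. The forecast of 2.30 Å for N7-C8 is 0.24 Å longer than the calculated value. The old ring bond shows an N7-C1 distance of 1.53 Å, set against an N7-C1 distance of 1.39 Å at the reactant end of the path.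

How far have the bonds come? A word on definitions: charges are IAO charges and bond orders are Wiberg bond orders in the IAO basis, at B3LYP-D3(BJ)/def2-SVP. By that measure, C1-C2 stands at 35% of its change in bond order at the transition state, and N7-C8 stands at 28% of its change in bond order. For the ring bond that opens, N7-C1 stands at 28% of its change in bond order. Over the set, the three forming and breaking bonds have made 30% of their change in bond order on average. Concerning the place of the saddle point on the path: the blind forecast that the transition state would be central does not hold: the transition state is early.

Now your question about the height. The convention for energies is this: barriers are counted from the complex of the two partners; unless something else is named they are given in electronic energy, in the gas phase, at ωB97M-V/def2-TZVP//B3LYP-D3(BJ)/def2-SVP. The path ends with a reaction energy in electronic energy between the minima at the two ends of the path at ωB97M-V/def2-TZVP//B3LYP-D3(BJ)/def2-SVP in the gas phase that comes to -60.2 kcal/mol. The climb to the saddle point is a barrier of 53.2 kcal/mol in electronic energy above the complex of the two partners at ωB97M-V/def2-TZVP//B3LYP-D3(BJ)/def2-SVP in the gas phase. As to that height, the blind forecast of 40.0 kcal/mol for the barrier in electronic energy above the complex of the two partners at ωB97M-V/def2-TZVP//B3LYP-D3(BJ)/def2-SVP in the gas phase lies 13.2 kcal/mol under the calculated value.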